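`Fc1ccc([N:5]=[N+:3]=[N-:2])cc1.CS[C:6]#[C:4]C`

On one partner, a benzene ring with a fluorine opposite the azide group sits on N5; on the other, a methylthio group sits on C6 and a methyl group sits on C4. The reaction as drawn is `Fc1ccc([N:5]=[N+:3]=[N-:2])cc1.CS[C:6]#[C:4]C>>CS[c:6]1[n:2][n:3][n:5](-c2ccc(F)cc2)[c:4]1C`. The step drawn here, read from left to right, is a 1,3-dipolar cycloaddition of an azide to an alkyne.

The azide, `[N-:2]=[N+:3]=[N:5]c1ccc(F)cc1`, is a chain of three nitrogens joined to the ring through N5. N3, the central atom of that chain, carries the formal positive charge, and the end atom N2 carries the formal negative charge and bears no substituent. N3-N2 is drawn as a double bond in this molecule. The alkyne, `C[C:4]#[C:6]SC`, has a triple bond between C4 and C6, and neither of these carbons bears a hydrogen. Its two ends differ: sulfur is bonded directly to C6, and carbon is bonded directly to C4.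

Two bonds form, N5-C4 and N2-C6. The nitrogen bearing the benzene ring bonds to the methyl-bearing alkyne carbon, and the unsubstituted end nitrogen bonds to the sulfur-bearing alkyne carbon. What is new in the product, `CS[c:6]1[n:2][n:3][n:5](-c2ccc(F)cc2)[c:4]1C`, is a five-membered triazole ring made up of N5, N3, N2, C6 and C4. C4 now bears N5 and its methyl group, C6 now bears N2 and its methylthio group, and the two carbons are joined by a ring bond.

The two barriers are taken from the separated molecules; one level serves throughout, B3LYP-D3(BJ)/def2-SVP in the gas phase, for geometries and harmonic frequencies too; in this class two molecules meet at the saddle point. No vibration is ever at rest; what all of them keep at absolute zero is the zero-point energy, and its change enters the barrier. +0.7 kcal/mol: that is the correction of this step, whose barrier is 14.5 kcal/mol in electronic energy and 15.2 kcal/mol with zero-point energy. 177 steps of the class are counted: their median correction is +0.7 kcal/mol, and four of five run from +0.5 kcal/mol to +0.9 kcal/mol; this step's correction lies inside that range. An estimate for a further step of the class: its electronic barrier and 0.7 kcal/mol on top, give or take 0.2 kcal/mol; at least four counted steps in five bear that out. Here: 15.2 kcal/mol by the sum, 15.2 kcal/mol by the calculation: 0.0 kcal/mol apart, inside the margin.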